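How far can someone get toward this transition state from the drawn structures alone?

Start where the forecaster started. The forecaster could see the two structures, the bonds that change, the level, the medium and what was asked. It could see no number from the calculation. Here is the step as drawn: `C[C:9]#[N+:3][CH2-:6].C[C:5]#[C:2]c1ccc(Cl)cc1>>C[C:9]1=[N:3][CH2:6][C:5](C)=[C:2]1c1ccc(Cl)cc1`.

As drawn, from left to right, this step is a 1,3-dipolar cycloaddition of a nitrile ylide to an alkyne.

Partner A is `[CH2-:6][N+:3]#[C:9]C`, which bears N3, C6 and C9, and partner B is `C[C:5]#[C:2]c1ccc(Cl)cc1`, which bears C2 and C5.

Read the drawing slowly. In partner A, C9 carries a methyl group and a triple bond to N3. N3 bears the formal positive charge, and it is joined to the methylene end C6, which bears the formal negative charge. In partner B, a triple bond joins C5, which carries a methyl group, to C2, which carries the chlorophenyl ring. Two bonds form, C9-C2 and C6-C5. The drawn product holds a five-membered ring with one nitrogen in it.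

From there the forecaster reasoned that the filled orbital of partner A would sit mainly on C6 (probably a mistake, since in such a nitrile ylide it is usually at least as large on the nitrile carbon C9) and would donate into the empty pi orbital of partner B. The forecaster reasoned that the aryl group should draw that empty orbital toward C5. It concluded that the C6-C5 contact should be the closer one and that C9-C2 should stay the more distant. The two distances should differ clearly at the saddle point. The forecaster reasoned that a reactive dipole should meet partner B already aligned in the complex, and that this should shape the barrier it named. The forecaster expected both bonds to be long at the saddle point and the alkyne to be only slightly bent. It reasoned that charge should have only started to shift, and that the transition state should be early.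

Now open the calculation, and take one thing at a time. The path runs in one stage, with a single imaginary frequency of 327i cm-1 at its saddle point. Look at that motion. C9-C2 makes up 29% of the stretching of the two forming bonds in the imaginary mode, and C6-C5 makes up 71% of the stretching of the two forming bonds in the imaginary mode.

Next come the distances. The optimised structure has C9-C2 at 2.48 Å at the transition state. The forecast of 2.70 Å for C9-C2 is 0.22 Å longer than the calculated value. The other new bond stands with C6-C5 at 2.46 Å. The forecast of 2.20 Å for C6-C5 is 0.26 Å shorter than the calculated value. Side by side, C9-C2 at the transition state, 2.48 Å, and C6-C5, 2.46 Å, are about the same. The forecaster expected the two distances to differ clearly, but they lie closer together than it guessed. For scale, the path closes with C9-C2 at 1.49 Å at the product end of the path and C6-C5 at 1.51 Å.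

One convention comes in before we go on to the bonds themselves. The charges are IAO charges and the bond orders are of Wiberg's kind, in the IAO basis, at B3LYP-D3(BJ)/def2-SVP. The two new bonds show a C9-C2 bond order of 0.16 at the transition state and a C6-C5 bond order of 0.22. Inside the partners, the calculation has a C2-C5 bond order of 2.52 and a C6-N3 bond order of 1.41. Now ask how far the new bonds have come. C9-C2 has made 15% of its change in bond order, and C6-C5 has made 22% of its change in bond order. On average the two forming bonds stand at 18% of their change in bond order. The blind forecast that the transition state would be early holds: the saddle point is early.

Energies come next, and they need a convention of their own. What follows is electronic energy at M06-2X/def2-TZVP on geometries from B3LYP-D3(BJ)/def2-SVP in the gas phase wherever nothing else is named, with each barrier counted from the complex of the two partners. Begin with the frontier orbitals. Partner A has the HOMO of partner A at -5.3 eV at B3LYP-D3(BJ)/def2-SVP and the LUMO of partner A at -0.1 eV at B3LYP-D3(BJ)/def2-SVP. Partner B has the HOMO of partner B at -6.2 eV at B3LYP-D3(BJ)/def2-SVP and the LUMO of partner B at -1.1 eV at B3LYP-D3(BJ)/def2-SVP. The gap from the HOMO of partner A to the LUMO of partner B at B3LYP-D3(BJ)/def2-SVP, 4.2 eV, is smaller than the gap from the HOMO of partner B to the LUMO of partner A at B3LYP-D3(BJ)/def2-SVP, 6.1 eV.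

Now look at what it costs to reach the saddle point. For partner A the calculation has an electronic distortion energy of partner A of 11.6 kcal/mol at B3LYP-D3(BJ)/def2-SVP in the gas phase. For partner B the figure is an electronic distortion energy of partner B of 7.2 kcal/mol at B3LYP-D3(BJ)/def2-SVP in the gas phase. Set beside those costs stands an electronic interaction energy of -12.4 kcal/mol between the two distorted partners at the transition state at B3LYP-D3(BJ)/def2-SVP in the gas phase. The energy balance of the step comes out as a reaction energy in electronic energy between the minima at the two ends of the path at M06-2X/def2-TZVP//B3LYP-D3(BJ)/def2-SVP in the gas phase that comes to -84.7 kcal/mol.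

That leaves the height of the pass, which takes two figures. One is a barrier of 6.3 kcal/mol in electronic energy above the separated molecules at B3LYP-D3(BJ)/def2-SVP in the gas phase. The other is a barrier of 14.0 kcal/mol in electronic energy above the complex of the two partners at M06-2X/def2-TZVP//B3LYP-D3(BJ)/def2-SVP in the gas phase. The blind forecast of 12.0 kcal/mol for the barrier in electronic energy above the complex of the two partners at M06-2X/def2-TZVP//B3LYP-D3(BJ)/def2-SVP in the gas phase lies 2.0 kcal/mol under the calculated value and counts as a hit.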